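Which bonds change between the labelled atoms in the step `CC(=O)N(C)[C:7]1=[C:2](C)[N:6](C)[C:5](=[O:4])[C:1]1=[O:10]>>CC(=O)N(C)[C:7](/[C:2](C)=[N:6]/C)=[C:1]=[O:10].[C-:5]#[O+:4]`, and what barrier does the calculation give for it?

On the reactant, C7 bears a nitrogen that carries a methyl group and an acetyl group, and C2, its neighbour in the ring, bears a methyl group. N6 bears a methyl group as well. C5 is a carbonyl carbon with O4 as its oxygen, and C1 is a carbonyl carbon with O10 as its oxygen, and these two carbonyl carbons are bonded to each other. The ring has five atoms, in the order C7, C2, N6, C5, C1, and its one carbon-carbon double bond joins C7 and C2. The step drawn here, read from left to right, is a loss of carbon monoxide from a pyrrole-2,3-dione to an imidoylketene.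

Two bonds break, and both of them are ring bonds at C5: N6-C5 breaks and C5-C1 breaks. C5 has O4 as its only partner in the small product `[C-:5]#[O+:4]`. There C5-O4 rises to a triple bond, drawn with a formal negative charge on C5 and a formal positive charge on O4. The ring is open in the other product, `C/[N:6]=[C:2](\C)[C:7](=[C:1]=[O:10])N(C)C(C)=O`, a chain with two new double bonds. N6-C2 rises to a double bond, and C1-C7 rises to a double bond. C7-C2 drops to a single bond. N6 now bears its methyl group and C2 alone, C1 bears only C7 and O10, and C7 bears the acetyl-carrying nitrogen, C2 and C1.

Gas phase, electronic energies, barriers from the reactant at its lowest located minimum; the geometries come from B3LYP-D3(BJ)/def2-SVP. -0.2 kcal/mol: by so much this step's barrier moves from M06-2X/def2-TZVP, 47.0 kcal/mol, to ωB97M-V/def2-TZVP, 46.8 kcal/mol. In its class, 176 steps computed alike, the same change comes to +0.1 kcal/mol in the median and to between -0.3 kcal/mol and +0.5 kcal/mol in eight of ten: this step lies inside that span. Between M06-2X/def2-TZVP and ωB97M-V/def2-TZVP the class's median move is small, +0.1 kcal/mol: on a next step of this class computed alike it is the allowance that counts: 0.4 kcal/mol around the barrier at M06-2X/def2-TZVP with the median added, as in eight of ten or more of these steps. This step's own sum, 47.1 kcal/mol, misses its barrier at ωB97M-V/def2-TZVP by 0.3 kcal/mol: within the allowance; with nothing added the two barriers lie 0.2 kcal/mol apart; this step is one of the 176 steps counted.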